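`CC[C@:8]1(CC#N)[CH2:3][C:1](=O)[O:5]1`

Notes to self on this lactone. C8 carries an ethyl group and a cyanomethyl group, and in the ring it is bonded to O5 and to C3. C3 is a plain methylene between C8 and C1. C1 is the carbonyl carbon of the lactone, and it holds the carbonyl oxygen and O5. So O5 links C1 to C8, and the cyano group stands one carbon away from C8, off the ring. The lactone ring has four members. C8 is drawn as a stereocentre.

Written out, the step is `CC[C@:8]1(CC#N)[CH2:3][C:1](=O)[O:5]1>>CC[C:8](CC#N)=[O:5].O=[C:1]=[CH2:3]`.

The step drawn here, read from left to right, is a [2+2] cycloreversion of a beta-lactone to a ketene and a carbonyl compound.

Bookkeeping, so I keep it straight. Two bonds break, C3-C8 and O5-C1. C3-C1 rises to a double bond, and C8-O5 rises to a double bond. No bond forms between atoms that were apart. One molecule goes in and two come out: C8 keeps its ethyl and cyanomethyl groups and ends as the ketone carbon with O5 on it, while C3 and C1 leave with the carbonyl oxygen as the ketene. The ketone as drawn has no stereocentre.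

What would one guess from the structures alone? The forecaster reasoned that the substituents would decide the sequence. It expected C3-C8 to lengthen first and by a clear margin. If so, C8 would become an oxygen-stabilised, cation-like centre, and C3 would become an enolate-like carbanion next to the carbonyl. The forecaster judged that both ends of that charge separation would be well stabilised. It thought that stretching O5-C1 first would put negative charge on an alkoxide oxygen and positive charge on an acyl carbon with no comparable relief. O5-C1 was expected to give way only once C3-C8 was largely gone, with the enolate lone pair then pushing out O5. The forecaster pictured the path in two stages, C3-C8 cleavage and then O5-C1 cleavage. The transition state was expected to sit centrally on the path. The forecaster reasoned that the whole cost would be bond breaking offset by the gain of two new double bonds, and it guessed a figure for the barrier from that balance.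

Now the path itself, walked from the lactone end. Three questions for the walk: where does the saddle point stand, how high is it, and do the two ring bonds go one at a time? Barriers are counted from the minimum at the reactant end of the path; unless something else is named they are given in electronic energy, in the gas phase, at B3LYP-D3(BJ)/def2-SVP. The bond orders are of Wiberg's kind, in the IAO basis and the charges are IAO charges.

Start with the position of the saddle point. The transition state lies at 59% of the stretch of the path in which the bonds change. The blind forecast that the transition state would be central does not hold: judged by how far the bond changes have come, the transition state is late. For the two ring bonds on their way out, at 59% of the stretch of the path in which the bonds change the electronic energy at B3LYP-D3(BJ)/def2-SVP in the gas phase is 53.2 kcal/mol above the minimum at the reactant end of the path, with C3-C8 at 2.23 Å (bond order 0.35), O5-C1 at 1.81 Å (0.42).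

Next, the height of that saddle point. The climb comes out as a barrier of 53.2 kcal/mol in electronic energy above the minimum at the reactant end of the path at B3LYP-D3(BJ)/def2-SVP in the gas phase. Beside it stands a barrier of 57.1 kcal/mol in electronic energy above the minimum at the reactant end of the path at ωB97M-V/def2-TZVP//B3LYP-D3(BJ)/def2-SVP in the gas phase. On the height, the blind forecast of 47.0 kcal/mol for the barrier in electronic energy above the minimum at the reactant end of the path at B3LYP-D3(BJ)/def2-SVP in the gas phase lies 6.2 kcal/mol under the calculated value.

And do the two bonds change together or one after the other? C3-C8 reaches half of its change at 50% of the stretch of the path in which the bonds change, and O5-C1 reaches half of its change at 53% of that stretch. At the transition state, C3-C8 and O5-C1 are about equally far along. As to the sequence, the blind forecast that C3-C8 would change before O5-C1 along the path stays open: the calculation does not settle it. The forecast that the path would run in two stages does not hold: the path runs in one stage.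

Then the far side of the saddle point. C3-C8 and O5-C1 remain the two to follow, by length and by bond order. Next, at 96% of the stretch of the path in which the bonds change the electronic energy at B3LYP-D3(BJ)/def2-SVP in the gas phase is 39.6 kcal/mol above the minimum at the reactant end of the path, with C3-C8 at 2.57 Å (bond order 0.05), O5-C1 at 2.23 Å (0.08).

At 96% of that stretch the path is not yet at its end: the energy there lies 14.6 kcal/mol above the minimum at the product end of the path. The calculation gives a reaction energy in electronic energy between the minima at the two ends of the path at B3LYP-D3(BJ)/def2-SVP in the gas phase that comes to 25.0 kcal/mol.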